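`C=[CH:1][CH:9]=O.N[CH:4]=[O:3]`

Which bonds have to be made and broken between C1, C4, O3 and C9 in `C=[CH:1][CH:9]=O.N[CH:4]=[O:3]>>C=[CH:1][C@H:4](N)[O:3][CH:9]=O`? The steps of one class all share one pattern of changing bonds between the same elements; in this step a carbon-carbon bond forms, a carbon-oxygen bond forms, a carbon-carbon bond breaks and a carbon-oxygen double bond becomes a single bond; the members are steps that start from two molecules, taken from a public data set and computed anew. In the steps of one class the same bonds change and the same ones share an atom; the members have at most 10 non-hydrogen atoms.

What are the two molecules? The first is propenal. Its inner vinyl carbon C1 bears a hydrogen and the aldehyde carbon C9, and C9 bears a hydrogen and a doubly bonded oxygen. The second is formamide. Its carbon C4 bears a hydrogen, an amino group and the doubly bonded oxygen O3.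

Where does each reacting atom find its new partner? C9-C1 breaks, and the aldehyde carbon parts from the vinyl group. C4-C1 forms, and this joins the vinyl group to the formamide carbon. O3-C9 forms, and this joins the formamide oxygen to the former aldehyde carbon. C4-O3 drops to a single bond.

How are the reacting atoms arranged at the saddle point? C1, C4, O3 and C9 form a ring of four atoms there.

What does the product bear? C4 now carries the vinyl group, the amino group, a hydrogen and O3, and it is a stereocentre as drawn. O3 links C4 to C9, now the carbon of a formate ester.

Electronic energies in the gas phase, barriers from the separated molecules; both levels on geometries from B3LYP-D3(BJ)/def2-SVP. This step's barrier is 62.3 kcal/mol at M06-2X/def2-TZVP and 63.5 kcal/mol at ωB97M-V/def2-TZVP: it moves by +1.2 kcal/mol. That move has a median of +0.9 kcal/mol in its class (73 steps computed alike) and runs from -0.5 kcal/mol to +1.5 kcal/mol in eight of ten: this step lies inside that span. The class moves by +0.9 kcal/mol in the median, by less than its allowance; on a single step the median may help or not; for a next step computed alike expect the barrier at ωB97M-V/def2-TZVP within 1.4 kcal/mol of its barrier at M06-2X/def2-TZVP plus the class's median: eight of ten or more of the counted steps lay inside. Taken as it is, this step's barrier at M06-2X/def2-TZVP misses the one at ωB97M-V/def2-TZVP by 1.2 kcal/mol; the class's median added gives a sum of 63.2 kcal/mol, 0.3 kcal/mol away: within the allowance. This step belongs to the 73 steps counted.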